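Faced with `C=CC[N:1]=[N+:6]=[N-:9].Fc1c(F)c(F)c([C:7]#[CH:5])c(F)c1F>>C=CC[n:1]1[n:6][n:9][c:7](-c2c(F)c(F)c(F)c(F)c2F)[cH:5]1`, the forecaster thought of the fluorinated ring on the alkyne, which should lower that molecule's unoccupied orbital. As drawn, from left to right, this step is a 1,3-dipolar cycloaddition of an azide to an alkyne. Partner A is `C=CC[N:1]=[N+:6]=[N-:9]`, which bears N1, N6 and N9, and partner B is `[CH:5]#[C:7]c1c(F)c(F)c(F)c(F)c1F`, which bears C5 and C7.

As drawn, N1 carries the allyl group and N9 is the terminal nitrogen of the azide. C5 is the terminal alkyne carbon with its hydrogen, and C7 carries the pentafluorophenyl ring. Two bonds form, N1-C5 and N9-C7, and they close a ring of five atoms, the triazole of the product, with N6 between N1 and N9 and with C5 joined to C7. The allyl group keeps its carbon-carbon double bond, and the fluorinated ring stays whole.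

The forecaster reasoned that the fluorinated ring made the alkyne a better partner for the nucleophilic end of the azide, but mistook N9 for that end, which is the substituted nitrogen N1. It reasoned that the barrier should come down relative to an unactivated alkyne. The forecaster judged that the loss of entropy on bringing two molecules together should still keep the climb in free energy demanding. For the saddle point the forecaster expected a difference between the two forming bonds. It reasoned that N1-C5, to the unsubstituted carbon, should be the shorter one, and that N9-C7, to the aryl-bearing carbon, should be the longer. It assumed that the pull of the fluorinated ring and the ortho fluorines at C7 would both favour that difference. The forecaster inferred from the energy released on forming the triazole that the transition state would be early. Both partners should stay close to their isolated geometries.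

In the calculation, the path has a single stage. The reacting atoms form a ring of five atoms at the transition state. The optimised saddle point has N1-C5 at 2.06 Å at the transition state; the forecast of 2.15 Å for N1-C5 came out 0.09 Å too long, which counts as a hit. The other forming bond appears as N9-C7 at 2.32 Å: the forecast of 2.30 Å for N9-C7 came out 0.02 Å too short, which counts as a hit. In the product these two bonds stand as N1-C5 at 1.35 Å at the product end of the path and N9-C7 at 1.37 Å.

Bond orders give a second measure of the same structure. The charges are IAO charges and the bond orders are of Wiberg's kind, in the IAO basis, at B3LYP-D3(BJ)/def2-SVP. The saddle point carries N1-C5 with a bond order of 0.34 at the transition state and N9-C7 with a bond order of 0.24. Inside the two partners it keeps N1-N6 with a bond order of 1.44, N6-N9 with a bond order of 2.17 and C5-C7 with a bond order of 2.48. N1-C5 has made 26% of its change in bond order, and N9-C7 has made 19% of its change in bond order. On average the two forming bonds stand at 22% of their change in bond order, and the same structure has a synchronicity of 0.83 at the transition state. As to where the saddle point stands along the path, the blind forecast that the transition state would be early holds: this is an early transition state.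

The electrons can be followed as well. Partner A has the HOMO of partner A at -7.1 eV at B3LYP-D3(BJ)/def2-SVP, and partner B has the LUMO of partner B at -1.8 eV at B3LYP-D3(BJ)/def2-SVP. Of the two possible pairings, the gap from the HOMO of partner A to the LUMO of partner B at B3LYP-D3(BJ)/def2-SVP, 5.3 eV, is smaller than the gap from the HOMO of partner B to the LUMO of partner A at B3LYP-D3(BJ)/def2-SVP, 6.4 eV. Partner A has given up 0.07 e of charge at the transition state, and partner B has taken up 0.07 e of charge at the transition state. For the allyl-bearing nitrogen the path runs from a charge of -0.29 e on N1 at the reactant end of the path to a charge of -0.18 e on N1 at the transition state.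

What remains is the cost of reaching this structure. Energies are given in free energy (low modes after Grimme, 1 M) at ωB97M-V/def2-TZVP//B3LYP-D3(BJ)/def2-SVP in the gas phase and a barrier is counted from the separated molecules, unless something else is named. The distorted partners give the electronic account: the 17.4 kcal/mol of electronic energy to distort partner A, the 8.2 kcal/mol of electronic energy to distort partner B and the electronic interaction energy of -13.4 kcal/mol between them add up to the barrier of 12.2 kcal/mol in electronic energy above the separated molecules at B3LYP-D3(BJ)/def2-SVP in the gas phase. Between the two ends of the step the calculation has a -58.5 kcal/mol reaction energy at ωB97M-V/def2-TZVP//B3LYP-D3(BJ)/def2-SVP in the gas phase, in free energy (low modes after Grimme, 1 M), between the separate, relaxed molecules of the two sides. The climb itself comes next. On the geometries optimised at B3LYP-D3(BJ)/def2-SVP, the saddle point's and those of the minima on both sides, the barrier in free energy (low modes after Grimme, 1 M) above the separated molecules in the gas phase comes to 24.5 kcal/mol at B3LYP-D3(BJ)/def2-SVP, 29.9 kcal/mol at M06-2X/6-311+G(d,p), 28.2 kcal/mol at M06-2X/6-31G(d), 24.0 kcal/mol at PBE0-D3(BJ)/def2-SVP and 30.6 kcal/mol at ωB97M-V/def2-TZVP. The blind forecast of 25.0 kcal/mol for the barrier in free energy (low modes after Grimme, 1 M) above the separated molecules at ωB97M-V/def2-TZVP//B3LYP-D3(BJ)/def2-SVP in the gas phase came out 5.6 kcal/mol too low.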